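At the saddle point of `Fc1c(F)c(F)c([C@@H:7]([CH2:1][CH:5]=[CH2:4])[CH:3]=[CH2:9])c(F)c1F>>Fc1c(F)c(F)c(/[CH:7]=[CH:3]/[CH2:9][CH2:4][CH:5]=[CH2:1])c(F)c1F`, six reacting atoms form a ring, C7, C1, C5, C4, C9 and C3, and that ring is a chair. In the reactant, C7 carries the pentafluorophenyl group, a vinyl arm made of C3 and C9, and an allyl arm made of C1, C5 and C4. C4 and C9 stand at the ends of the two arms. C4-C9 forms and C1-C7 breaks. C5-C1 rises to a double bond and C7-C3 rises to a double bond, while C4-C5 drops to a single bond and C3-C9 drops to a single bond. In the product, the pentafluorophenyl group stands on a trans alkene, and the other end of the open chain is a terminal alkene.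

The step drawn here, read from left to right, is a Cope rearrangement.

The saddle point and the minima on both sides were optimised at B3LYP-D3(BJ)/def2-SVP, and every other level here is a single point on those structures. How high is the barrier at the geometry's own level, and what do the four other levels give? What reaction energy belongs to each level? How far does each barrier stand from the value at the geometry's own level?

The setting, unless another is named: electronic energy, B3LYP-D3(BJ)/def2-SVP, the gas phase, with a barrier measured from the reactant at its lowest located minimum.

On its own optimised structures, the step has a barrier of 29.2 kcal/mol at B3LYP-D3(BJ)/def2-SVP in the gas phase, in electronic energy, above the reactant at its lowest located minimum. With the basis set changed, the step has a barrier of 28.5 kcal/mol at B3LYP-D3(BJ)/6-31G(d)//B3LYP-D3(BJ)/def2-SVP in the gas phase, in electronic energy, above the reactant at its lowest located minimum. The next functional in the series yields a barrier of 30.6 kcal/mol at PBE0-D3(BJ)/def2-TZVP//B3LYP-D3(BJ)/def2-SVP in the gas phase, in electronic energy, above the reactant at its lowest located minimum. Then comes a barrier of 33.9 kcal/mol at M06-2X/6-311+G(d,p)//B3LYP-D3(BJ)/def2-SVP in the gas phase, in electronic energy, above the reactant at its lowest located minimum. The series closes with a barrier of 36.7 kcal/mol at ωB97M-V/def2-TZVP//B3LYP-D3(BJ)/def2-SVP in the gas phase, in electronic energy, above the reactant at its lowest located minimum.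

Now the reaction energies, in the same sequence of levels. The step as drawn carries a -3.9 kcal/mol reaction energy at B3LYP-D3(BJ)/def2-SVP in the gas phase, in electronic energy, between the reactant and the product, each at its lowest located minimum. The changed basis set gives a -4.1 kcal/mol reaction energy at B3LYP-D3(BJ)/6-31G(d)//B3LYP-D3(BJ)/def2-SVP in the gas phase, in electronic energy, between the reactant and the product, each at its lowest located minimum. The next single point gives a -4.2 kcal/mol reaction energy at PBE0-D3(BJ)/def2-TZVP//B3LYP-D3(BJ)/def2-SVP in the gas phase, in electronic energy, between the reactant and the product, each at its lowest located minimum. After it stands a -1.9 kcal/mol reaction energy at M06-2X/6-311+G(d,p)//B3LYP-D3(BJ)/def2-SVP in the gas phase, in electronic energy, between the reactant and the product, each at its lowest located minimum. The series closes with a -1.7 kcal/mol reaction energy at ωB97M-V/def2-TZVP//B3LYP-D3(BJ)/def2-SVP in the gas phase, in electronic energy, between the reactant and the product, each at its lowest located minimum.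

Each barrier can now be placed beside the value at the geometry's own level. First the basis set: set against B3LYP-D3(BJ)/def2-SVP, B3LYP-D3(BJ)/6-31G(d)//B3LYP-D3(BJ)/def2-SVP moves the barrier, counted from the reactant at its lowest located minimum, by 0.7 kcal/mol: the two values count as about the same; both barriers are in electronic energy in the gas phase. Then the next functional: set against B3LYP-D3(BJ)/def2-SVP, PBE0-D3(BJ)/def2-TZVP//B3LYP-D3(BJ)/def2-SVP raises the barrier, counted from the reactant at its lowest located minimum, by 1.4 kcal/mol; both barriers are in electronic energy in the gas phase. The third level in this sequence gives the following step: set against B3LYP-D3(BJ)/def2-SVP, M06-2X/6-311+G(d,p)//B3LYP-D3(BJ)/def2-SVP raises the barrier, counted from the reactant at its lowest located minimum, by 4.7 kcal/mol; both barriers are in electronic energy in the gas phase. For the closing level, set against B3LYP-D3(BJ)/def2-SVP, ωB97M-V/def2-TZVP//B3LYP-D3(BJ)/def2-SVP raises the barrier, counted from the reactant at its lowest located minimum, by 7.5 kcal/mol; both barriers are in electronic energy in the gas phase.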